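`C=[C:6]=[CH:4]C/[C:9](C)=[CH:7]/O`

Let us put the bonds on the board before anything else. C9-C4 forms, and C7-C6 forms. C9-C7 drops to a single bond, and C4-C6 drops to a single bond as well. Those are the four atoms that do the work, and we can write the whole change as `C=[C:6]=[CH:4]C/[C:9](C)=[CH:7]/O>>C=[C:6]1[CH:4]2C[C:9]2(C)[CH:7]1O`.

Now we read the starting material, `C=[C:6]=[CH:4]C/[C:9](C)=[CH:7]/O`. C6 is the middle carbon of an allene, and it keeps its double bond to the terminal methylene carbon throughout. C4 is the inner end of that allene, and one methylene group joins it to C9. C9 carries a methyl group and is doubly bonded to C7, which carries the hydroxyl group. In the product, `C=[C:6]1[CH:4]2C[C:9]2(C)[CH:7]1O`, C4, C9 and the linking methylene carbon make up a three-membered ring, while C6, C4, C9 and C7 make up a four-membered ring sharing the C9-C4 edge with it. The methylene group on C6 remains outside both rings.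

At the saddle point the reacting atoms form a ring of four atoms. The saddle point and the minima on both sides of it were optimised at B3LYP-D3(BJ)/def2-SVP, and all other levels are single points on those structures.

What do we want to know? How high is the barrier at the level of the geometries? What does the dispersion term do to it? What do the two levels with the other basis set give for the same step, and does the sign of the reaction energy stay as it is?

A word on conventions: energies are given in electronic energy at B3LYP-D3(BJ)/def2-SVP in the gas phase, unless something else is named, and a barrier is counted from the minimum at the reactant end of the path. For the climb to the four-atom ring the calculation finds a barrier in electronic energy above the minimum at the reactant end of the path at B3LYP-D3(BJ)/def2-SVP in the gas phase that comes to 38.1 kcal/mol. The two ends of the path are separated by a reaction energy of 2.0 kcal/mol in electronic energy between the minima at the two ends of the path at B3LYP-D3(BJ)/def2-SVP in the gas phase.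

We switch off the dispersion term and obtain a barrier in electronic energy above the minimum at the reactant end of the path at B3LYP/def2-SVP//B3LYP-D3(BJ)/def2-SVP in the gas phase that comes to 40.0 kcal/mol. Put as a shift, at B3LYP-D3(BJ)/def2-SVP, in electronic energy, the D3(BJ) dispersion term lowers the barrier, counted from the minimum at the reactant end of the path, by 1.8 kcal/mol. For the two minima we then have a reaction energy of 2.4 kcal/mol in electronic energy between the minima at the two ends of the path at B3LYP/def2-SVP//B3LYP-D3(BJ)/def2-SVP in the gas phase.

Next on the board is a barrier in electronic energy above the minimum at the reactant end of the path at M06-2X/def2-TZVP//B3LYP-D3(BJ)/def2-SVP in the gas phase that comes to 41.6 kcal/mol. Against the level of the geometries, going from B3LYP-D3(BJ)/def2-SVP to M06-2X/def2-TZVP//B3LYP-D3(BJ)/def2-SVP, in electronic energy in the gas phase, raises the barrier, counted from the minimum at the reactant end of the path, by 3.5 kcal/mol. Beside it we write a reaction energy of -1.0 kcal/mol in electronic energy between the minima at the two ends of the path at M06-2X/def2-TZVP//B3LYP-D3(BJ)/def2-SVP in the gas phase.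

The remaining level yields a barrier in electronic energy above the minimum at the reactant end of the path at ωB97M-V/def2-TZVP//B3LYP-D3(BJ)/def2-SVP in the gas phase that comes to 41.1 kcal/mol. Across the step it comes with a reaction energy of -1.5 kcal/mol in electronic energy between the minima at the two ends of the path at ωB97M-V/def2-TZVP//B3LYP-D3(BJ)/def2-SVP in the gas phase. As for its shift, going from B3LYP-D3(BJ)/def2-SVP to ωB97M-V/def2-TZVP//B3LYP-D3(BJ)/def2-SVP, in electronic energy in the gas phase, raises the barrier, counted from the minimum at the reactant end of the path, by 2.9 kcal/mol.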